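Bond list, by atom label, from `CC(C)/[CH:2]=[S+:6]/[O-:3].c1csc([CH:1]=[CH2:9])n1>>CC(C)[C@@H:2]1[S:6][O:3][CH2:9][C@@H:1]1c1nccs1`: C2-C1 forms, O3-C9 forms, C2-S6 drops to a single bond, and C1-C9 drops to a single bond. As drawn, from left to right, this step is a 1,3-dipolar cycloaddition of a sulfine (a thiocarbonyl oxide) to an alkene.

The sulfine carbon C2 carries one hydrogen and an isopropyl group, and it is double-bonded to S6. S6 bears O3 and a formal plus charge; O3 bears a formal minus charge. As drawn, the isopropyl group and O3 lie trans across C2-S6. The S6-O3 link is a single line on both sides of the arrow, so the drawing shows no change there.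

The other molecule is a vinyl thiazole: a five-membered ring holding one sulfur and one nitrogen, with the vinyl group on the ring carbon between those two heteroatoms. C1 is the vinyl carbon that bears the ring and one hydrogen. C9 is the methylene end, with two hydrogens. The labels pair the atoms across the two molecules: the sulfine carbon C2 meets the ring-bearing carbon C1, and the oxygen O3 meets the methylene end C9. The transition state is endo, and at that saddle point the reacting atoms C2, S6, O3, C9 and C1 form a ring of five atoms.

New in the product is a saturated five-membered ring of one sulfur, one oxygen and three carbons, an oxathiolane, with both formal charges gone. C2 now bears the isopropyl group and C1 the thiazole ring, each with one hydrogen, and both are stereocentres of defined configuration as drawn.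

Barriers from the separated molecules, in electronic energy, in the gas phase, on geometries optimised at B3LYP-D3(BJ)/def2-SVP. Between B3LYP-D3(BJ)/def2-SVP and B3LYP-D3(BJ)/def2-TZVP this step's barrier moves by +10.3 kcal/mol: from 3.2 kcal/mol to 13.5 kcal/mol. The class's own record, 423 steps computed alike: a median move of +9.3 kcal/mol, eight of ten from +7.8 kcal/mol to +11.0 kcal/mol: this step lies inside that span. Add the class's median to a barrier at B3LYP-D3(BJ)/def2-SVP: in eight of ten or more of these steps the sum lay within 1.7 kcal/mol of the barrier at B3LYP-D3(BJ)/def2-TZVP; on a next step of the class allow for as much. For this step too the sum came within the allowance: 12.5 kcal/mol, 1.0 kcal/mol from its barrier at B3LYP-D3(BJ)/def2-TZVP.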